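`[Pd+:5]<-1<-2([c:1]3c(-c4ccc(/C=C5\C(N/C(S5)=N\[H])=O)o4)cc(cc3)[N+](=O)[O-])(<-[CH2:4]=[CH:3]2C(=O)OC)<-[P:6](CC[P:2]1(C)C)(C)C`

A: Around Pd5 in `[Pd+:5]<-1<-2([c:1]3c(-c4ccc(/C=C5\C(N/C(S5)=N\[H])=O)o4)cc(cc3)[N+](=O)[O-])(<-[CH2:4]=[CH:3]2C(=O)OC)<-[P:6](CC[P:2]1(C)C)(C)C>>[Pd+:5]1<-2(<-[P:6](C)(C)CC[P:2]2(C)C)<-[c:1]2(c(-c3oc(cc3)/C=C3/S/C(NC3=O)=N/[H])cc([N+](=O)[O-])cc2)[CH2:4][C@@H:3]1C(OC)=O`. I read the aryl carbon C1, the alkene carbons C3 and C4, and the phosphorus atoms P2 and P6.
B: In the starting complex Pd5 bears bis(dimethylphosphino)ethane. C3 bears a methyl ester, and the aryl ring on C1 carries a nitro group para to C1 and a furan ring ortho to it, and that furan leads on to an iminothiazolidinone. The origin of both geometries and energies is OrbMol v2, a neural network potential.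
A: What kind of step do we have here?
B: The step is the shift of an aryl carbon from cationic palladium to a bound alkene.
A: Which atoms take part?
B: As drawn, C1-C4 forms, Pd5-C4 breaks, C3-C4 drops from a double to a single bond and Pd5-C1 loosens. In the end drawing C3 is bonded to Pd5, and C4 is bonded to C1 and C3, which makes a ring through Pd5, C3, C4 and C1.
A: What becomes of C1 in that ring?
B: C1 stays on Pd5 at the end in a looser hold, drawn as an arrow.
A: How much of the cycle does this cover?
B: This is a single step of the cycle, from a complex treated as already formed.
A: What charge does the whole carry?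
B: The whole bears a single positive charge in all, and no counterion was included.
A: The drawing leaves the arrangement around Pd5 open. Which atoms stand opposite each other?
B: At the start C1 stands across Pd5 from P6, at the end C3 from P2; rearranged forms were left out.
A: Does the alkene have to turn before it reacts?
B: The alkene starts in the plane of the other ligands, so no turn from an upright form is in the barrier.
A: Now the shape. What does the new bond do along the way?
B: C1-C4 goes from 2.67 Å through 2.04 Å at the top of the barrier to 1.52 Å.
A: And the bonds to the metal?
B: Pd5-C1 passes from 2.07 Å in the starting form to 2.14 Å at the top of the barrier. Pd5-C4 is 2.35 Å in the starting form, 2.35 Å at the top of the barrier and 2.72 Å in the final form.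
A: What about the alkene carbons themselves?
B: C3-C4 is 1.36 Å in the starting form, 1.42 Å at the top of the barrier and 1.53 Å in the final form. Pd5-C3 moves from 2.14 Å at the top of the barrier to 2.09 Å in the final form.
A: Which energies do we have?
B: OrbMol v2 imitates ωB97M-V/def2-TZVPD; a small network taught at this level on like steps corrected its electronic energies.
A: Where does the count begin?
B: Barriers are counted from the first minimum, in gas-phase electronic energy, unless said otherwise. The forward step has a barrier of 7.9 kcal/mol in electronic energy. The barrier comes from a single starting conformer.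
A: And in free energy?
B: The same step carries a free energy barrier of 7.9 kcal/mol at 298 K and one atmosphere (Grimme's treatment of low modes). The thermal terms stem from the potential without the correction.
A: Where does the step end up?
B: The second minimum sits 16.6 kcal/mol below the first in electronic energy. In free energy at 298 K the end lies at -15.6 kcal/mol against the start. The final form has an activation barrier of 24.5 kcal/mol in electronic energy for the way back.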